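The forecaster could see two drawn reactants, the two drawn products, and a list of the bonds that change; it could see no energy, no geometry and no bond order. The reactants are `C=C[C:3]#[N:4]` and `C[CH2:6][CH:1](C)[NH2:5]`, and the products are `[H]/[N:5]=[CH:1]\C` and `C=C/[C:3](=[N:4]/[H])[CH2:6]C`. Read off the drawings, C6-C3 forms and H5-N4 forms, while C1-C6 breaks and N5-H5 breaks. The cyano group bears a vinyl group on C3. In the amine, C1 bears the amino nitrogen N5, a methyl group and the ethyl group whose inner carbon is C6. In the products C6 is attached to C3, the former H5 sits on N4, the C3-N4 triple bond has dropped to a double bond, and C1 and N5 are drawn with a double bond between them.

From these structures the forecaster reasoned toward a barrier. It argued that the breaking of an unactivated carbon-carbon single bond should be very costly. The forecaster pictured C6 between two carbons in a nearly five-coordinate arrangement, and it expected poor overlap there. The cyano group was thought to be a poor acceptor, since it would have to bend away from linearity. The forecaster expected only slight help from the vinyl group, and it expected some push from the lone pair on N5. It reasoned that counting from the separate reactants should bring the value down a little. For the geometry, the forecaster expected the migrating carbon to sit well removed from both of its partners, and it guessed stretched distances of much the same size for the breaking and the forming carbon-carbon contacts. The forecaster judged that the bonds exchanged should nearly balance, so the energy change of the step would be small. The forecaster concluded from that balance and from the like partial bonds that the transition state would be central.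

The energies are electronic energies at B3LYP-D3/TZVP in the gas phase, each side as the set optimised it, each molecule on its own: the energies and the saddle point come from the RGD1 data set, which assigned the saddle point to this reaction with a trained classifier and reports no path followed from it at a DFT level. Ours are the bond orders (Wiberg, IAO basis) and the IAO charges, at B3LYP-D3(BJ)/def2-SVP on the set's geometries.

At the saddle point the reacting atoms form a ring of six atoms: N5, H5, N4, C3, C6 and C1. The new carbon-carbon contact is the natural place to begin, and the optimised structure has C6-C3 measuring 2.17 Å at the transition state. On this distance, the forecast of 2.10 Å for C6-C3 was 0.07 Å too short, which counts as a hit. The other side of C6 is the bond to C1, for which the geometry shows C1-C6 measuring 2.55 Å. The forecast of 2.15 Å for C1-C6 was 0.40 Å too short.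

The hydrogen has its own pair of distances. The saddle point shows N5-H5 measuring 1.05 Å, alongside H5-N4 measuring 1.78 Å. The bond orders put the two breaking bonds side by side: the bond order of N5-H5 at the transition state, 0.76, is larger than that of C1-C6, 0.31. For the two forming bonds, the bond order of H5-N4 at the transition state, 0.12, is smaller than that of C6-C3, 0.39. The two carbon-nitrogen bonds of the ring come with a bond order of 1.46 for C1-N5 at the transition state and a bond order of 2.43 for C3-N4.

Each bond order can be set against its values on the two sides, as a share of the change. For the two bonds at C6: C1-C6 stands at 69% of its change in bond order, and C6-C3 stands at 39% of its change in bond order. For the two bonds at H5: N5-H5 stands at 18% of its change in bond order, and H5-N4 stands at 14% of its change in bond order. Within the carbon pair, C1-C6 is further along than C6-C3 at the transition state. Over the whole set, the four forming and breaking bonds have made 35% of their change in bond order on average at the transition state, and the analysis assigns a synchronicity of 0.63 at the transition state. As to where the saddle point stands between the two sides, the blind forecast that the transition state would be central does not hold: the saddle point is early.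

The energies remain. Between the two sides the data set has a 9.4 kcal/mol reaction energy. At this level, with each molecule on its own, the step is more uphill than the near balance that the forecaster expected. For the back reaction there is a reverse barrier above the separate products that comes to 65.5 kcal/mol. In the forward direction the calculation finds a 75.0 kcal/mol barrier above the separate reactants. Against that number, the blind forecast of 80.0 kcal/mol for the barrier was 5.0 kcal/mol too high.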